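When someone quotes "the barrier" for this step, which number do they mean?

Start with the bonds, in the step as drawn, `CC(=O)[C:5]1([N+:9](=[O:3])[O-:2])CC[CH2:7]1>>CC(=O)[C:5]1=[CH:7]CC1.[N:9](=[O:3])[OH:2]`: H7-O2 forms, H7-C7 breaks and C5-N9 breaks. C5 bears the nitro group and the acetyl group, and C7 is its neighbour in the ring. H7 moves from C7 to O2, and N9 parts from C5. C7-C5 rises to a double bond. The ring has four carbon atoms on both sides of the arrow. The step drawn here, read from left to right, is a five-centre loss of nitrous acid from a nitroalkane.

So what is there to ask? How high does the saddle point stand above the reactant? What becomes of that height as we pass from one kind of energy to the next? What becomes of it when other levels score the same structures? And where does the step end up?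

We need a convention before any energy can be named. Unless something else is named, barriers are counted from the reactant at its lowest located minimum and given in electronic energy, in the gas phase, at ωB97M-V/def2-TZVP//B3LYP-D3(BJ)/def2-SVP. The calculation gives a barrier of 51.1 kcal/mol in electronic energy above the reactant at its lowest located minimum at ωB97M-V/def2-TZVP//B3LYP-D3(BJ)/def2-SVP in the gas phase. That is the foot of a ladder of energies, all for one and the same saddle point.

The first rung carries a barrier of 46.0 kcal/mol in electronic energy with zero-point energy above the reactant at its lowest located minimum at ωB97M-V/def2-TZVP//B3LYP-D3(BJ)/def2-SVP in the gas phase. The enthalpy of activation is the difference in enthalpy between the transition state and the reactant. The next rung carries a barrier of 46.2 kcal/mol in enthalpy above the reactant at its lowest located minimum at ωB97M-V/def2-TZVP//B3LYP-D3(BJ)/def2-SVP in the gas phase. Then comes a barrier of 46.1 kcal/mol in free energy (harmonic, 1 atm) above the reactant at its lowest located minimum at ωB97M-V/def2-TZVP//B3LYP-D3(BJ)/def2-SVP in the gas phase. The rung after that carries a barrier of 45.7 kcal/mol in free energy (low modes after Grimme, 1 atm) above the reactant at its lowest located minimum at ωB97M-V/def2-TZVP//B3LYP-D3(BJ)/def2-SVP in the gas phase. The standard state is the final change on this ladder, and its two rungs carry a barrier of 46.1 kcal/mol in free energy (harmonic, 1 M) above the reactant at its lowest located minimum at ωB97M-V/def2-TZVP//B3LYP-D3(BJ)/def2-SVP in the gas phase and a barrier of 45.7 kcal/mol in free energy (low modes after Grimme, 1 M) above the reactant at its lowest located minimum at ωB97M-V/def2-TZVP//B3LYP-D3(BJ)/def2-SVP in the gas phase. At the level of the geometry, the same passage can be written as a shift. Here, going from electronic energy to free energy (harmonic, 1 M) at B3LYP-D3(BJ)/def2-SVP in the gas phase lowers the barrier, counted from the reactant at its lowest located minimum, by 5.0 kcal/mol.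

Now keep the geometries and change the level, back on the foot of the ladder. On the geometries optimised at B3LYP-D3(BJ)/def2-SVP, the saddle point's and those of the minima on both sides, the barrier in electronic energy above the reactant at its lowest located minimum in the gas phase comes to 46.9 kcal/mol at B3LYP-D3(BJ)/def2-SVP, 52.6 kcal/mol at M06-2X/def2-TZVP, 49.9 kcal/mol at PBE0-D3(BJ)/def2-SVP, 52.4 kcal/mol at ωB97X-D/def2-SVP and 51.1 kcal/mol at ωB97M-V/def2-TZVP. The shifts against the level of the geometry come next, one at a time. First, set against B3LYP-D3(BJ)/def2-SVP, PBE0-D3(BJ)/def2-SVP//B3LYP-D3(BJ)/def2-SVP raises the barrier, counted from the reactant at its lowest located minimum, by 3.0 kcal/mol; both barriers are in electronic energy in the gas phase. Next, set against B3LYP-D3(BJ)/def2-SVP, ωB97X-D/def2-SVP//B3LYP-D3(BJ)/def2-SVP raises the barrier, counted from the reactant at its lowest located minimum, by 5.5 kcal/mol; both barriers are in electronic energy in the gas phase. Finally, set against B3LYP-D3(BJ)/def2-SVP, M06-2X/def2-TZVP//B3LYP-D3(BJ)/def2-SVP raises the barrier, counted from the reactant at its lowest located minimum, by 5.7 kcal/mol; both barriers are in electronic energy in the gas phase.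

That leaves the place where the step leads. The step has a reaction energy of 22.3 kcal/mol in electronic energy between the minima at the two ends of the path at B3LYP-D3(BJ)/def2-SVP in the gas phase. It also has a reaction energy of 18.9 kcal/mol in electronic energy between the minima at the two ends of the path at ωB97M-V/def2-TZVP//B3LYP-D3(BJ)/def2-SVP in the gas phase.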